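`COC[S-:9].C[S:2][S:4]c1cccc(Cl)c1`

Let us look at what stands on the board before we say anything about energy. On the left, S9 carries the negative charge and sits on a methylene carbon, and that carbon carries a methoxy group. Its partner has two sulfurs joined to each other: S2 carries a methyl group, and S4 sits on a benzene ring with a chlorine meta to it. Written out, the step is `COC[S-:9].C[S:2][S:4]c1cccc(Cl)c1>>COC[S:9][S:2]C.Clc1cccc([S-:4])c1`. Reading across the arrow, S9-S2 forms and S2-S4 breaks, and the negative charge now stands on S4, with the methyl group still on S2.

As drawn, from left to right, this step is a thiol-disulfide exchange, in which a thiolate attacks one sulfur of a disulfide and the other sulfur leaves as a thiolate. This calculation treats one thiolate anion and one disulfide in a continuum model of the solvent, with no explicit solvent molecule and with no thiol or added base.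

Between the two ends of this step lies a saddle point, and we have some questions for it. How high is it? What do we mean by the word barrier, when several kinds of energy can be quoted for one and the same structure? And where does the path end, compared with where it began?

Let us write our convention at the top of the board: the setting, unless another is named: electronic energy, ωB97M-V/def2-TZVP//B3LYP-D3(BJ)/ma-def2-SVP (with p functions on hydrogen), a conductor-like polarizable continuum model of water, with a barrier measured from the separated molecules; the geometries were optimised in that medium too. For the height of the saddle point, the calculation finds a barrier of 4.1 kcal/mol above the separated molecules, in electronic energy at ωB97M-V/def2-TZVP//B3LYP-D3(BJ)/ma-def2-SVP (with p functions on hydrogen) in a conductor-like polarizable continuum model of water.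

Now we go from one kind of energy to the next, one column at a time. The second column holds a barrier of 4.3 kcal/mol above the separated molecules, in electronic energy with zero-point energy at ωB97M-V/def2-TZVP//B3LYP-D3(BJ)/ma-def2-SVP (with p functions on hydrogen) in a conductor-like polarizable continuum model of water. At B3LYP-D3(BJ)/ma-def2-SVP (with p functions on hydrogen) in a conductor-like polarizable continuum model of water, electronic energy with zero-point energy in place of electronic energy moves the barrier, counted from the separated molecules, by 0.2 kcal/mol: the two values count as about the same.

The enthalpy of activation is the difference in enthalpy between the saddle point and the separated reactants, which brings thermal energy and the pressure-volume term into the count. The third column holds a barrier of 4.5 kcal/mol above the separated molecules, in enthalpy at ωB97M-V/def2-TZVP//B3LYP-D3(BJ)/ma-def2-SVP (with p functions on hydrogen) in a conductor-like polarizable continuum model of water. At B3LYP-D3(BJ)/ma-def2-SVP (with p functions on hydrogen) in a conductor-like polarizable continuum model of water, enthalpy in place of electronic energy moves the barrier, counted from the separated molecules, by 0.4 kcal/mol: the two values count as about the same.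

Then we come to free energy, and the board gets a barrier of 14.8 kcal/mol above the separated molecules, in free energy (harmonic, 1 atm) at ωB97M-V/def2-TZVP//B3LYP-D3(BJ)/ma-def2-SVP (with p functions on hydrogen) in a conductor-like polarizable continuum model of water. At B3LYP-D3(BJ)/ma-def2-SVP (with p functions on hydrogen) in a conductor-like polarizable continuum model of water, free energy (harmonic, 1 atm) in place of electronic energy raises the barrier, counted from the separated molecules, by 10.7 kcal/mol.

The treatment of the low modes is the next thing we can vary. Here we write down a barrier of 16.8 kcal/mol above the separated molecules, in free energy (low modes after Grimme, 1 atm) at ωB97M-V/def2-TZVP//B3LYP-D3(BJ)/ma-def2-SVP (with p functions on hydrogen) in a conductor-like polarizable continuum model of water. At B3LYP-D3(BJ)/ma-def2-SVP (with p functions on hydrogen) in a conductor-like polarizable continuum model of water, free energy (low modes after Grimme, 1 atm) in place of electronic energy raises the barrier, counted from the separated molecules, by 12.7 kcal/mol.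

One column pair remains, the standard state. With the harmonic treatment, the calculation has a barrier of 12.9 kcal/mol above the separated molecules, in free energy (harmonic, 1 M) at ωB97M-V/def2-TZVP//B3LYP-D3(BJ)/ma-def2-SVP (with p functions on hydrogen) in a conductor-like polarizable continuum model of water. With the low modes after Grimme, we note a barrier of 14.9 kcal/mol above the separated molecules, in free energy (low modes after Grimme, 1 M) at ωB97M-V/def2-TZVP//B3LYP-D3(BJ)/ma-def2-SVP (with p functions on hydrogen) in a conductor-like polarizable continuum model of water.

That leaves the far end of the path, with S9-S2 in place and the chlorinated thiolate set free. The path ends with a reaction energy that comes to -9.0 kcal/mol between the minima at the two ends of the path, in electronic energy at ωB97M-V/def2-TZVP//B3LYP-D3(BJ)/ma-def2-SVP (with p functions on hydrogen) in a conductor-like polarizable continuum model of water. We also note a reaction energy that comes to -9.2 kcal/mol between the minima at the two ends of the path, in electronic energy at B3LYP-D3(BJ)/ma-def2-SVP (with p functions on hydrogen) in a conductor-like polarizable continuum model of water.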